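Let us put on the board what the forecaster could see, and what it could see nothing of. It had the two reactants, `C[C-:8](C)[NH+:4]=[CH2:5]` and `C[CH2:3]O`, and the one product, `C[C:8](C)([NH:4][CH3:5])[CH:3](C)O`. It had the list of bonds that change, the level and the medium. It had no geometry of the saddle point and no energy at all.

We read the drawings ourselves. In the first reactant N4 carries a formal positive charge and stands between C8 and C5. C8 carries a formal negative charge and two methyl groups, and C5 is a methylene end. In the second reactant C3 bears a methyl group, a hydroxyl group and H3. Set the product beside them. C8-C3 forms, C5-H3 forms, and C3-H3 breaks. The reacting atoms C8, N4, C5, H3 and C3 make up a ring of five atoms at the transition state.

Now the forecaster's reasoning. The forecaster pictured H3 going as a hydride to C5, and it reasoned that C3 would then be taken up by C8. The forecaster argued that the hydroxyl and methyl groups on C3 should ease the loss of H3. It reasoned that the two methyl groups on C8 would make the new carbon-carbon bond form from a long distance. The forecaster judged the charge-separated reactant to be high in energy, so it expected a large release of energy on going to the neutral amine. A step of that kind, the forecaster reasoned, should have a transition state like the reactants. It therefore expected C3-H3 to be stretched only moderately and C8-C3 to remain long. The barrier, it thought, should be moderate, and the transition state should be early.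

We turn to the saddle point, geometry before anything else. The calculation gives C8-C3 at 2.79 Å and C5-H3 at 1.30 Å and C3-H3 at 1.52 Å at the transition state. For the hydrogen between its two carbons, C5-H3 at the transition state, 1.30 Å, is shorter than C3-H3, 1.52 Å.

How far has each bond come? A word on terms here: by bond order is meant the Wiberg bond order in the IAO basis, by charge the IAO charge, at B3LYP-D3(BJ)/def2-SVP on the data set's geometries. For the carbon-carbon bond, C8-C3 has made 31% of its change in bond order at the transition state. For the two bonds to hydrogen, C5-H3 has made 61% of its change in bond order, and C3-H3 has made 60% of its change in bond order. Set against the carbon-carbon bond, at the transition state, C5-H3 is further along than C8-C3, and at the transition state, C3-H3 is further along than C8-C3. Over all three, on average the three forming and breaking bonds stand at 51% of their change in bond order at the transition state, and the calculation gives a synchronicity of 0.80 at the transition state. The two bonds at nitrogen are worth a look as well: the calculation gives C8-N4 with a bond order of 1.33 at the transition state and C5-N4 with a bond order of 1.10. For the charges on the ring atoms it gives -0.10 e on C3, 0.13 e on H3 and -0.32 e on C5.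

Now we need energies, and a convention for them: unless something else is named, an energy here is an electronic energy at B3LYP-D3/TZVP in the gas phase, and a barrier is counted from the separate reactants, each as the data set optimised it on its own. The RGD1 data set reports no path followed from this saddle point at a DFT level; it assigned the saddle point to this reaction with a trained classifier; the energies, at B3LYP-D3/TZVP, are the set's own, and the bond orders and charges are ours, at B3LYP-D3(BJ)/def2-SVP on the set's geometries. For the forward direction the calculation gives a 31.7 kcal/mol barrier in electronic energy at B3LYP-D3/TZVP in the gas phase (above the separate reactants, each as the data set optimised it on its own). Between the two sides it gives a -44.9 kcal/mol reaction energy in electronic energy at B3LYP-D3/TZVP in the gas phase (between the molecules of the two sides, each as the data set optimised it on its own). For the way back it gives a reverse barrier of 76.6 kcal/mol in electronic energy at B3LYP-D3/TZVP in the gas phase (above the product as the data set optimised it on its own).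

That leaves the verdicts, which we take item by item. On the carbon-carbon distance: the blind forecast of 2.30 Å for C8-C3 at the transition state is 0.49 Å shorter than the calculated value. On the breaking bond to hydrogen: the forecast of 1.30 Å for C3-H3 is 0.22 Å shorter than the calculated value. On the position of the saddle point: the blind forecast that the transition state would be early does not hold: this is a central transition state. On the height of the barrier: the blind forecast of 22.0 kcal/mol for the barrier in electronic energy at B3LYP-D3/TZVP in the gas phase (above the separate reactants, each as the data set optimised it on its own) lies 9.7 kcal/mol under the calculated value.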